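The forecaster thought first of a migration: an ethynyl group that would hop from one carbon to another across a bridging nitrogen. I keep that thought and look at the drawing myself.

The reactant is `C#[C:2][C:4](=O)[N:3]=[C:7]=N`. C2 is the inner carbon of the ethynyl group. It is bonded to C4, the carbonyl carbon. C4 is bonded to N3, and N3 to C7, which carries the terminal nitrogen with its hydrogen. The product is `[H]/N=[C:7](/[C:2]#C)[N:3]=[C:4]=O`. There C2 is attached to C7, and C4 stands between N3 and the oxygen with a double bond to each. So C4-C2 breaks and C7-C2 forms. As drawn, C4-N3 rises to a double bond and N3-C7 drops to a single bond. The four reacting atoms are C2, C4, N3 and C7, and they make a ring of four atoms at the transition state.

Now the forecaster's reasoning, kept short. The forecaster reasoned that a carbon of a triple bond could sit between its two partners and lend some electron density to the partial bonds. It reasoned that this should make the ethynyl group a better migrating group than a plain alkyl group. The forecaster thought that the oxygen would help C2 to leave, and that the terminal nitrogen would help C7 to take it up. The forecaster judged a ring this small to be demanding for a linear group, so it expected a high barrier all the same. The forecaster assumed that breaking and making would be coupled and that the two ends would be of like stability, so it expected a transition state midway along the path. Both partial bonds should then be stretched to a like degree. The forecaster thought that C4 would grip C2 more tightly, so the breaking bond should be the shorter of the two.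

I turn to the calculation, geometry before anything else. The path runs in one stage. The bond that has to go starts as C4-C2 at 1.46 Å at the reactant end of the path. The saddle point has C4-C2 at 1.69 Å at the transition state. On that distance, the forecast of 1.92 Å for C4-C2 came out 0.23 Å too long. The other bond I take from the far side, where the optimised structure has C7-C2 at 1.44 Å at the product end of the path. In the four-membered ring I find C7-C2 at 1.79 Å at the transition state. The forecast of 2.02 Å for C7-C2 came out 0.23 Å too long.

How far have the bonds come? A convention is needed for that: the charges are IAO charges and the bond orders are of Wiberg's kind, in the IAO basis, at B3LYP-D3(BJ)/def2-SVP. The migrating carbon is tied on both sides, with C7-C2 with a bond order of 0.53 at the transition state and C4-C2 with a bond order of 0.64. The bridge shows C4-N3 with a bond order of 1.31 and N3-C7 with a bond order of 1.25. As shares of the change, C7-C2 stands at 50% of its change in bond order, and C4-C2 stands at 38% of its change in bond order. On average the two forming and breaking bonds stand at 44% of their change in bond order. As to where the saddle point lies, the blind forecast that the transition state would be central holds: this is a central transition state.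

Does C2 take up charge on the way? The computed values are a charge of -0.08 e on C2 at the reactant end of the path and a charge of -0.16 e on C2 at the transition state.

What is left is the energy. One convention again: unless something else is named, an energy here is an electronic energy at ωB97M-V/def2-TZVP on geometries from B3LYP-D3(BJ)/def2-SVP in the gas phase, and a barrier is counted from the minimum at the reactant end of the path. Between the two ends I note a reaction energy in electronic energy between the minima at the two ends of the path at ωB97M-V/def2-TZVP//B3LYP-D3(BJ)/def2-SVP in the gas phase that comes to -11.5 kcal/mol. At this level the two ends lie further apart in stability than the forecaster assumed, with the product the more stable. The height of the climb I check at other levels too, beginning with a barrier in electronic energy above the minimum at the reactant end of the path at B3LYP-D3(BJ)/def2-SVP in the gas phase that comes to 51.0 kcal/mol. A second functional yields a barrier in electronic energy above the minimum at the reactant end of the path at M06-2X/def2-TZVP//B3LYP-D3(BJ)/def2-SVP in the gas phase that comes to 53.7 kcal/mol. The value I settle on is a barrier in electronic energy above the minimum at the reactant end of the path at ωB97M-V/def2-TZVP//B3LYP-D3(BJ)/def2-SVP in the gas phase that comes to 51.8 kcal/mol. Against this number, the blind forecast of 39.0 kcal/mol for the barrier in electronic energy above the minimum at the reactant end of the path at ωB97M-V/def2-TZVP//B3LYP-D3(BJ)/def2-SVP in the gas phase came out 12.8 kcal/mol too low.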